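How high is the barrier in `CC(C)/[CH:4]=[S+:2]/[O-:7].CCC[CH:6]=[CH2:9]>>CCC[C@H:6]1[C@@H:4](C(C)C)[S:2][O:7][CH2:9]1`, and what does its transition state look like?

Seeing only these structures, the forecaster reasoned that neither molecule was electronically activated. As drawn, from left to right, this step is a 1,3-dipolar cycloaddition of a sulfine (a thiocarbonyl oxide) to an alkene. Partner A is `CC(C)/[CH:4]=[S+:2]/[O-:7]`, which bears S2, C4 and O7, and partner B is `[CH2:9]=[CH:6]CCC`, which bears C6 and C9.

Let us read the drawing slowly before going on. C4 carries the isopropyl group and is drawn doubly bonded to S2, and S2 also bears O7. In the alkene, C6 carries the propyl chain and C9 is the methylene end. Two bonds form, C4-C6 and O7-C9. C4-S2 drops to a single bond, and C6-C9 drops to a single bond. The product ring holds C4, S2, O7, C9 and C6, five atoms in all.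

Now back to the forecaster and its line of thought. The forecaster reasoned that partner B carried only an alkyl chain and partner A only an isopropyl group. It judged that both groups were weak donors and that no strong donor was paired with an acceptor. It reasoned that such an unpolarized pair would have to distort its two pi systems before the new bonds gave any stabilization. The forecaster judged partner A to be a reasonably reactive dipole, and it thought these two points should fix the height of the barrier.

The forecaster expected the two forming bonds to be unequal. It argued that C4 would be the more nucleophilic end of the dipole, which is probably mistaken since in a sulfine that end is normally the oxygen, and that C9 would be the more open end of the alkene. It concluded that C4-C6 should run ahead of O7-C9 and that O7-C9 should be the longer bond at the transition state. The forecaster pictured both bonds as partly formed and the alkene as partly pyramidalized. It concluded that the transition state should sit centrally between reactant and product.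

Now we can take up the calculation, one question at a time, and the energies come first. Barriers are counted from the separated molecules; unless something else is named they are given in electronic energy, in the gas phase, at ωB97M-V/def2-TZVP//B3LYP-D3(BJ)/def2-SVP. From end to end, the step comes with a -34.2 kcal/mol reaction energy in electronic energy between the separate, relaxed molecules of the two sides at ωB97M-V/def2-TZVP//B3LYP-D3(BJ)/def2-SVP in the gas phase. The saddle point between those ends has a single imaginary frequency of 410i cm-1, and the path has a single stage. Next comes the height of the climb, which is what you asked about. Keeping the structures of the saddle point and of the minima on both sides as B3LYP-D3(BJ)/def2-SVP gave them, the barrier in electronic energy above the separated molecules in the gas phase is 10.8 kcal/mol at B3LYP-D3(BJ)/def2-SVP, 19.1 kcal/mol at B3LYP-D3(BJ)/def2-TZVP, 18.1 kcal/mol at ωB97X-D/6-311+G(d,p), 23.8 kcal/mol at ωB97X-D/def2-TZVP and 21.9 kcal/mol at ωB97M-V/def2-TZVP. The blind forecast of 22.0 kcal/mol for the barrier in electronic energy above the separated molecules at ωB97M-V/def2-TZVP//B3LYP-D3(BJ)/def2-SVP in the gas phase lies 0.1 kcal/mol over the calculated value and counts as a hit.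

What about the shape of the saddle point in space? Take the two new contacts one at a time, beginning with the carbon-carbon one. The optimised structure has C4-C6 measuring 2.23 Å at the transition state. The forecast of 2.22 Å for C4-C6 is 0.01 Å shorter than the calculated value and counts as a hit. The carbon-oxygen contact is the other one to inspect. Here the structure has O7-C9 measuring 2.16 Å. The forecast of 2.40 Å for O7-C9 is 0.24 Å longer than the calculated value. The guess that O7-C9 would be the longer forming bond does not hold: it is the shorter one. The ring then stands closed, with C4-C6 measuring 1.55 Å at the product end of the path and O7-C9 measuring 1.42 Å.

How do the electrons look on the way up? The frontier orbitals of the separate molecules give partner A the HOMO of partner A at -6.7 eV at B3LYP-D3(BJ)/def2-SVP and the LUMO of partner A at -1.9 eV at B3LYP-D3(BJ)/def2-SVP. Partner B has the HOMO of partner B at -7.0 eV at B3LYP-D3(BJ)/def2-SVP and the LUMO of partner B at 0.4 eV at B3LYP-D3(BJ)/def2-SVP. The gap from the HOMO of partner A to the LUMO of partner B at B3LYP-D3(BJ)/def2-SVP, 7.1 eV, is larger than the gap from the HOMO of partner B to the LUMO of partner A at B3LYP-D3(BJ)/def2-SVP, 5.1 eV. To follow the charge itself we need one definition. By bond order is meant the Wiberg bond order in the IAO basis, by charge the IAO charge, at B3LYP-D3(BJ)/def2-SVP. Partner B has given up 0.09 e of charge at the transition state, and partner A has taken up 0.09 e of charge at the transition state. Atom by atom, the path has O7 with a charge of -0.79 e at the reactant end of the path and O7 with a charge of -0.70 e at the transition state. The methylene end of the alkene shows C9 with a charge of -0.31 e at the reactant end of the path and C9 with a charge of -0.20 e at the transition state.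

The remaining question is how far the bonds have come at the saddle point. The calculation has a C4-C6 bond order of 0.38 and an O7-C9 bond order of 0.33. Beside these stand a C4-S2 bond order of 1.30, a C6-C9 bond order of 1.53 and an S2-O7 bond order of 1.14. C4-C6 stands at 38% of its change in bond order, and O7-C9 stands at 34% of its change in bond order. On average the two forming bonds stand at 36% of their change in bond order, with a synchronicity of 0.93 at the transition state. The imaginary mode tells a matching tale in motion: C4-C6 makes up 52% of the stretching of the two forming bonds in the imaginary mode, and O7-C9 makes up 48% of the stretching of the two forming bonds in the imaginary mode. As for where the saddle point lies on the path, the blind forecast that the transition state would be central does not hold: this is an early transition state.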